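`C[N:5]=[N+:8]=[N-:1].FC(F)(F)OC[C:7]#[CH:2]>>C[n:5]1[n:8][n:1][c:7](COC(F)(F)F)[cH:2]1`

`COC[N:5]=[N+:8]=[N-:1].FC(F)(F)OC[C:7]#[CH:2]>>COC[n:5]1[n:8][n:1][c:7](COC(F)(F)F)[cH:2]1`

The pair shown is made of two reactions of a single class: each time, from left to right as drawn, a 1,3-dipolar cycloaddition of an azide to an alkyne.

The single change between the two structures is the group on N5: a methyl group in the methyl member, a methoxymethyl group in the methoxymethyl member. On the left-hand side of each reaction stand two separate molecules: an organic azide, with the nitrogen chain N5, N8, N1 and the group on its end atom N5, and a terminal alkyne, whose triple bond joins C2, which bears a hydrogen, to C7, which bears the trifluoromethoxymethyl chain. On the right-hand side stands one molecule, built around a ring of five atoms: N5, N8, N1, C7 and C2. That ring holds two bonds absent from the left-hand side, N5-C2 and N1-C7. The triple bond C2-C7 is gone in both reactions, and its two atoms remain neighbours, joined by a ring bond. The changed group sits directly on N5, an atom whose bonds change, on both sides: on the end of the azide chain at the left, and on the ring nitrogen that holds the new bond to C2 at the right. In the methoxymethyl member its methylene carbon is the atom on N5, the oxygen stands next to that carbon, and the terminal methyl carbon stands beyond the oxygen.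

Structures are not part of the comparison: reactants and products are those optimised at B3LYP-D3(BJ)/def2-SVP for both levels; the four reaction energies are electronic energies, computed for the gas phase; for both members the reaction energy is taken between the separate, relaxed molecules of the two sides, right-hand side less left-hand side; lower means further towards the negative; at 1.0 kcal/mol or less apart, two reaction energies are too close to call.

At M06-2X/def2-TZVP the reaction energy of the methyl member is -74.7 kcal/mol and that of the methoxymethyl member -73.6 kcal/mol, so that the methyl member lies 1.1 kcal/mol lower.

At ωB97M-V/def2-TZVP, -78.0 kcal/mol is computed as the reaction energy of the methyl member, -77.1 kcal/mol as that of the methoxymethyl member; with a difference of 0.9 kcal/mol no lower member is named.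

The difference, the methoxymethyl member's reaction energy less the methyl member's, is what a formal exchange would cost or give: the methoxymethyl member's reaction forwards together with the methyl member's backwards.

The step from M06-2X/def2-TZVP to ωB97M-V/def2-TZVP changes the reaction energy of the methyl member by -3.3 kcal/mol and that of the methoxymethyl member by -3.5 kcal/mol; that takes the difference from +1.1 kcal/mol to +0.9 kcal/mol: a change of 0.2 kcal/mol.

For this class the count runs over 697 pairs, which draw on 504 reactions: the median sizes are 3.5 kcal/mol for the shift of a reaction energy and 0.2 kcal/mol for the change of a difference; in eight pairs out of ten the change stays at 0.4 kcal/mol or less; 469 pairs can be ranked at M06-2X/def2-TZVP, and at ωB97M-V/def2-TZVP the ranking is unchanged in 432, reversed in none and lost, as too close, in 37; this pair is one of the pairs counted for the class.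

If a further pair from the class is to be judged, the difference at ωB97M-V/def2-TZVP can be put equal to the one at M06-2X/def2-TZVP, a rule that is off by 0.4 kcal/mol or less eight times out of ten; in 432 of the 469 ranked pairs the lower member stays the same; one reaction energy alone shifts by 3.5 kcal/mol in the median, at least double the 0.2 kcal/mol of a difference; the counts compare one setting with the other and give no verdict on either level.

For this pair the rule is off by 0.2 kcal/mol, a miss within the 0.4 kcal/mol that covers eight pairs in ten; the ranking that can be given at M06-2X/def2-TZVP, with the methyl member lower, is too close to call at ωB97M-V/def2-TZVP.

How often such an estimate holds was counted on some computed cases of the class; for further cases it may hold less often.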